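Exam question: trace the step `c1ccc([N-:1][N+:4]#[CH:8])cc1.COC(=O)[CH:3]=[CH2:6]>>COC(=O)[C@H:3]1[CH:8]=[N:4][N:1](c2ccccc2)[CH2:6]1` along its path and locate its transition state.

The ring in which the bonds change has five atoms, and all of them can be read off the drawing. Three come from `[CH:8]#[N+:4][N-:1]c1ccccc1`: N1, which carries the phenyl group and the formal negative charge; N4, which carries the formal positive charge; and C8, the terminal carbon with its one hydrogen, joined to N4 by a triple bond as drawn. Two come from `[CH2:6]=[CH:3]C(=O)OC`: C3, which carries the methyl ester group, and C6, the methylene end of the double bond C3-C6. The phenyl group and the ester group stand outside this ring.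

Two bonds form, C8-C3 and N1-C6, and they close the ring. C3-C6 drops to a single bond. C8-N4 is drawn triple on the left and double on the right, and N4-N1 is drawn single on both sides. The product, `COC(=O)[C@H:3]1[CH:8]=[N:4][N:1](c2ccccc2)[CH2:6]1`, has the ring atoms in the sequence C3, C8, N4, N1, C6, and C6 is joined back to C3.

The step drawn here, read from left to right, is a 1,3-dipolar cycloaddition of a nitrile imine to an alkene.

For the energies below, unless something else is named, barriers are counted from the complex of the two partners and given in electronic energy, in the gas phase, at B3LYP-D3(BJ)/def2-SVP. For the bonds, by bond order is meant the Wiberg bond order in the IAO basis, by charge the IAO charge.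

The atoms to watch are the two pairs, C8 with C3 and N1 with C6. At 3% of the stretch of the path in which the bonds change, the electronic energy at B3LYP-D3(BJ)/def2-SVP in the gas phase is 3.7 kcal/mol above the complex of the two partners, with C8-C3 at 2.76 Å (bond order 0.05), N1-C6 at 2.60 Å (0.07).

Where does the transition state lie? The transition state comes at 34% of the stretch of the path in which the bonds change. At that point the arrangement is s-cis: the non-reacting carbonyl group on C3 has its oxygen on the same side of its bond to C3 as the double bond C3-C6.

How far have the two forming bonds come at the transition state? The two forming bonds have made 23% of their change in bond order at the transition state, on average: by that measure (under 40% early, over 60% late) it is early; where it lies on the way, in per cent of the stretch, is another measure.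

How high is the transition state? The calculation gives a 7.1 kcal/mol barrier in electronic energy above the complex of the two partners at B3LYP-D3(BJ)/def2-SVP in the gas phase. Beside that figure stands an 8.6 kcal/mol barrier in electronic energy above the complex of the two partners at ωB97M-V/def2-TZVP//B3LYP-D3(BJ)/def2-SVP in the gas phase. The path runs in one stage.

Now C8 and C3 once more, and N1 and C6. At 97% of the stretch of the path in which the bonds change, the electronic energy at B3LYP-D3(BJ)/def2-SVP in the gas phase is 41.4 kcal/mol below the complex of the two partners, with C8-C3 at 1.56 Å (bond order 0.94), N1-C6 at 1.66 Å (0.88). At 97% of that stretch the path is not yet at its end: the energy there lies 14.7 kcal/mol above the minimum at the product end of the path. For the whole step the calculation closes with a reaction energy that comes to -56.1 kcal/mol in electronic energy between the minima at the two ends of the path at B3LYP-D3(BJ)/def2-SVP in the gas phase.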